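Question: how high is the barrier of the step from `CC=[C:6]=[O:3]` and `C[C:9](=[C:7]=O)C(C)C` to `C/C=C1\OC(=O)[C@@]1(C)C(C)C`, and which kind of energy does that height refer to?

Answer: in `CC=[C:6]=[O:3]` the central carbon C6 is double-bonded to O3, and its other neighbour carries a methyl group and a hydrogen. In `C[C:9](=[C:7]=O)C(C)C` the carbon C9 carries a methyl group and an isopropyl group, and it is double-bonded to C7, which holds its own oxygen. The product holds a four-membered ring. C9-C6 forms and C7-O3 forms, while C9-C7 and C6-O3 each drop to a single bond. C6 keeps its double bond to the carbon bearing the methyl group, now outside the ring. As drawn, from left to right, this step is a [2+2] cycloaddition of two ketenes to a 4-alkylidene beta-lactone (the diketene type).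

The forecaster reasoned that C9 would attack C6 as the nucleophile while O3 would close onto C7. The two alkyl groups on C9 should help that attack, but they should also compress the tight transition state and push the barrier up. The forecaster expected a clearly exothermic reaction. Two cumulated double bond systems should give way to a lactone carbonyl, an alkene and two new single bonds. The four-membered ring and the quaternary carbon should claw back part of that gain.

Barriers are counted from the separated molecules; unless something else is named they are given in electronic energy, in the gas phase, at ωB97M-V/def2-TZVP//B3LYP-D3(BJ)/def2-SVP. Starting from the bare electronic energy, the calculation finds a 16.8 kcal/mol barrier in electronic energy above the separated molecules at ωB97M-V/def2-TZVP//B3LYP-D3(BJ)/def2-SVP in the gas phase. For the height of this step, the blind forecast of 25.0 kcal/mol for the barrier in electronic energy above the separated molecules at ωB97M-V/def2-TZVP//B3LYP-D3(BJ)/def2-SVP in the gas phase was 8.2 kcal/mol too high.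

Zero-point energy comes next, with an 18.3 kcal/mol barrier in electronic energy with zero-point energy above the separated molecules at ωB97M-V/def2-TZVP//B3LYP-D3(BJ)/def2-SVP in the gas phase. Going from electronic energy to electronic energy with zero-point energy at B3LYP-D3(BJ)/def2-SVP in the gas phase raises the barrier, counted from the separated molecules, by 1.5 kcal/mol. Enthalpy brings a 17.4 kcal/mol barrier in enthalpy above the separated molecules at ωB97M-V/def2-TZVP//B3LYP-D3(BJ)/def2-SVP in the gas phase. Going from electronic energy to enthalpy at B3LYP-D3(BJ)/def2-SVP in the gas phase moves the barrier, counted from the separated molecules, by 0.6 kcal/mol, which counts as about the same.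

The harmonic treatment arrives at a 32.0 kcal/mol barrier in free energy (harmonic, 1 atm) above the separated molecules at ωB97M-V/def2-TZVP//B3LYP-D3(BJ)/def2-SVP in the gas phase. Going from electronic energy to free energy (harmonic, 1 atm) at B3LYP-D3(BJ)/def2-SVP in the gas phase raises the barrier, counted from the separated molecules, by 15.2 kcal/mol. The free energy of activation is the difference in that quantity between the saddle point and the separated molecules in their standard state, and it is the quantity that enters a rate constant. With the low modes treated after Grimme, the step shows a 32.0 kcal/mol barrier in free energy (low modes after Grimme, 1 atm) above the separated molecules at ωB97M-V/def2-TZVP//B3LYP-D3(BJ)/def2-SVP in the gas phase. The change of standard state brings a 30.1 kcal/mol barrier in free energy (harmonic, 1 M) above the separated molecules at ωB97M-V/def2-TZVP//B3LYP-D3(BJ)/def2-SVP in the gas phase. Going from electronic energy to free energy (harmonic, 1 M) at B3LYP-D3(BJ)/def2-SVP in the gas phase raises the barrier, counted from the separated molecules, by 13.3 kcal/mol. The low modes after Grimme at that standard state come to a 30.1 kcal/mol barrier in free energy (low modes after Grimme, 1 M) above the separated molecules at ωB97M-V/def2-TZVP//B3LYP-D3(BJ)/def2-SVP in the gas phase.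

The remaining question is the balance of the whole step, where the calculation arrives at a -35.1 kcal/mol reaction energy in electronic energy between the separate, relaxed molecules of the two sides at ωB97M-V/def2-TZVP//B3LYP-D3(BJ)/def2-SVP in the gas phase. The blind forecast of -30.0 kcal/mol for the reaction energy in electronic energy between the separate, relaxed molecules of the two sides at ωB97M-V/def2-TZVP//B3LYP-D3(BJ)/def2-SVP in the gas phase was 5.1 kcal/mol too high.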